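Start with the drawing and with the groups on and beside the reacting atoms: `CCC[C:2]1=[C:9](C(=O)OC)[C:1](=[O:4])[C:10](=[O:5])[N:8]1C>>CCC/[C:2]([C:9](C(=O)OC)=[C:1]=[O:4])=[N:8]\C.[C-:10]#[O+:5]`. As drawn, from left to right, this step is a loss of carbon monoxide from a pyrrole-2,3-dione to an imidoylketene. The reactant `CCC[C:2]1=[C:9](C(=O)OC)[C:1](=[O:4])[C:10](=[O:5])[N:8]1C` is a five-membered ring built from N8, C2, C9, C1 and C10. N8 carries a methyl group and sits between C2 and C10. C10 is a carbonyl carbon, with O5 on it, and its two ring neighbours are N8 and C1. C1 is another carbonyl carbon, with O4 on it, so the ring holds two carbonyl groups side by side. C9 carries a methyl ester group and is joined to C1 on one side and, by the ring's carbon-carbon double bond, to C2 on the other. C2 carries a propyl group. The product side holds two molecules. The imidoylketene `CCC/[C:2](=[N:8]\C)[C:9](=[C:1]=[O:4])C(=O)OC` is an open chain: C2 bears a propyl group and is double-bonded to N8, which bears the methyl group, and C9, with the ester group on it, links C2 to C1, which is double-bonded to both C9 and O4. Carbon monoxide `[C-:10]#[O+:5]` consists of C10 and O5, drawn with a triple bond, a formal minus charge on C10 and a formal plus charge on O5. Two bonds break, N8-C10 and C10-C1, and both of them are bonds of C10. No bond joins two atoms that were unbonded in the reactant. N8-C2 rises to a double bond, C1-C9 rises to a double bond, and C9-C2 drops to a single bond. Electronic energies in the gas phase are used throughout; the geometries come from B3LYP-D3(BJ)/def2-SVP and stay the same at both levels; reaction energies are differences between the separate, relaxed molecules of the two sides. From B3LYP/def2-SVP to B3LYP-D3(BJ)/def2-SVP this step's reaction energy goes from 36.9 kcal/mol to 42.0 kcal/mol: a shift of +5.1 kcal/mol. For this class (226 counted steps), the shift has its median at +3.9 kcal/mol; +3.4 kcal/mol to +4.2 kcal/mol holds eight of ten; this step is among those counted and lies over that span. For a further step of this class, add 3.9 kcal/mol to its reaction energy at B3LYP/def2-SVP to estimate the one at B3LYP-D3(BJ)/def2-SVP; 0.5 kcal/mol is the margin, as far as that span reaches from the median; the margin tells how well the one level can stand in for the other in this class, not how accurate either is. This step by the rule: 36.9 kcal/mol plus 3.9 kcal/mol comes to 40.8 kcal/mol, where B3LYP-D3(BJ)/def2-SVP gives 42.0 kcal/mol, 1.2 kcal/mol away, outside the margin. On the same geometries the more reliable ωB97M-V/def2-TZVP gives this step a reaction energy of +31.1 kcal/mol.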